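`c1ccc([C:8]2=[CH:1][CH:6]=[CH:3]CC2)cc1.N#C[C:7]#[CH:2]`

Bonds to make: C3-C7 and C8-C2, both between carbons, in this reaction: `c1ccc([C:8]2=[CH:1][CH:6]=[CH:3]CC2)cc1.N#C[C:7]#[CH:2]>>N#C[C:7]1=[CH:2][C@@:8]2(c3ccccc3)CC[C@@H:3]1[CH:6]=[CH:1]2`. As drawn, from left to right, this step is a Diels-Alder reaction with an alkyne as the dienophile.

Left side, two molecules. The diene is `[CH:6]1=[CH:3]CC[C:8](c2ccccc2)=[CH:1]1`, a six-membered carbon ring with drawn double bonds C1-C8 and C3-C6, linked through the single bond C6-C1, and a pair of methylene carbons closing the ring between C3 and C8. The dienophile is `[CH:2]#[C:7]C#N`, a terminal alkyne with the triple bond C7-C2 and a cyano group on C7. Right side, one molecule: `N#CC1=C[C@]2(c3ccccc3)C=C[C@H]1CC2`.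

Nothing is lost as a whole bond, and no atom leaves. The drawn changes sit in the bonds between the reacting carbons. C1-C8 drops to a single bond, and C3-C6 drops to a single bond. C6-C1 rises to a double bond. C7-C2 is drawn triple on the left and double on the right.

Substituents at the four carbons that gain a new bond: C8 carries the phenyl group, C3 a hydrogen, C7 the cyano group, C2 a hydrogen. The new bond C3-C7 joins the hydrogen-bearing diene end to the cyano-bearing alkyne carbon. The new bond C8-C2 joins the phenyl-bearing diene end to the hydrogen-bearing alkyne carbon. On the right, C8 and C3 are bridgeheads linked by three two-carbon bridges. C8 is a quaternary carbon, and both bridgeheads are drawn with a defined configuration.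

The geometries, the harmonic frequencies and the energies all come from one level, B3LYP-D3(BJ)/def2-SVP in the gas phase; the class is one in which two molecules become one; both reaction energies are taken between the separate, relaxed molecules of the two sides, the reactant side's energy being taken off the product side's. This step's reaction energy: -49.2 kcal/mol in electronic energy, -44.9 kcal/mol with zero-point energy; the correction is +4.3 kcal/mol. Joining two molecules into one turns part of their free motion into vibrations; each vibration holds zero-point energy even at absolute zero, and the product side carries more of that energy. Taking every class together, over 22,029 computed steps in which two molecules become one, none larger than 28 non-hydrogen atoms, around a median of +4.5 kcal/mol, four in five of the corrections lie from +3.4 kcal/mol to +5.6 kcal/mol; so a step of no known class is estimated by its electronic reaction energy plus 4.5 kcal/mol, with 1.1 kcal/mol as the margin. That count is mostly of cycloadditions, though, and a whole class of any kind can lie outside its margin. Among 121 counted steps of this class the median correction is +4.5 kcal/mol; +3.7 kcal/mol to +5.2 kcal/mol holds four in five; this step's own correction lies inside that range. The reaction energy with zero-point energy of a further step of this class is estimated by its electronic reaction energy plus 4.5 kcal/mol, the margin being 0.8 kcal/mol (how far that range reaches from its median); neither margin says how accurate a reaction energy is at this level: each measures the spread of the correction. The coarser rule, worked on this step, gives -44.7 kcal/mol where the calculation has -44.9 kcal/mol: 0.2 kcal/mol apart, inside the coarser rule's margin of 1.1 kcal/mol. With the class's median instead, -49.2 kcal/mol plus 4.5 kcal/mol makes -44.7 kcal/mol, 0.2 kcal/mol away from the computed -44.9 kcal/mol, inside the class's margin of 0.8 kcal/mol; here the two rules come equally near.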